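`C[C:1](C)=[S+:6][O-:4].COc1cccc([C:8]#[CH:5])c1`

Notes to self. The ring to watch has five atoms, C1, S6, O4, C5 and C8, and this is the step they belong to: `C[C:1](C)=[S+:6][O-:4].COc1cccc([C:8]#[CH:5])c1>>COc1cccc([C:8]2=[CH:5][O:4][S:6][C:1]2(C)C)c1`.

The step drawn here, read from left to right, is a 1,3-dipolar cycloaddition of a sulfine (a thiocarbonyl oxide) to an alkyne.

The left side holds two molecules. The sulfine `C[C:1](C)=[S+:6][O-:4]` has C1 double-bonded to S6, with a formal plus charge on S6 and a formal minus charge on O4, and C1 carries two methyl groups. The alkyne `[CH:5]#[C:8]c1cccc(OC)c1` has its triple bond between C8 and C5: C5 is the terminal carbon and carries a hydrogen, while C8 carries a benzene ring, with a methoxy group meta to the alkyne on that ring. The right side holds one molecule, `COc1cccc([C:8]2=[CH:5][O:4][S:6][C:1]2(C)C)c1`, a neutral five-membered ring with sulfur and oxygen side by side and the methoxyphenyl group on C8. Two bonds form: C1-C8 joins the sulfine's carbon to the ring-bearing alkyne carbon, and O4-C5 joins the sulfine's oxygen to the terminal alkyne carbon. C1-S6 drops to a single bond, and C1 is now a saturated ring carbon bearing its two methyl groups. C8-C5 drops to a double bond, the one multiple bond in the new ring. The formal charges on S6 and O4 are gone on the right.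

The geometries, the harmonic frequencies and the energies all come from one level, B3LYP-D3(BJ)/def2-SVP in the gas phase; the class is one in which two molecules become one; for both reaction energies the reactant side's energy is taken off the product side's: a difference between the separate, relaxed molecules of the two sides. A correction of +4.4 kcal/mol leads from this step's reaction energy of -56.4 kcal/mol in electronic energy to -52.0 kcal/mol with zero-point energy. Joining two molecules into one turns part of their free motion into vibrations; each vibration holds zero-point energy even at absolute zero, and the product side carries more of that energy. Across all classes, over 22,029 computed steps in which two molecules become one (none larger than 28 non-hydrogen atoms), the median correction is +4.5 kcal/mol, four in five from +3.4 kcal/mol to +5.6 kcal/mol; for a step whose class is not counted, that gives: electronic reaction energy plus 4.5 kcal/mol, margin 1.1 kcal/mol. That margin comes from the classes counted, most of them cycloadditions, and holds less often outside them. The 679 steps counted for this class have their median correction at +4.3 kcal/mol, and four in five of the corrections lie between +3.8 kcal/mol and +4.8 kcal/mol; this step's own correction lies inside that range. On a further step of the class the estimate of the reaction energy with zero-point energy is its electronic reaction energy plus 4.3 kcal/mol, give or take 0.5 kcal/mol, as far as that range reaches from the median; neither margin says how accurate a reaction energy is at this level: each measures the spread of the correction. For this step the count of molecules alone leads to -51.9 kcal/mol, the calculation to -52.0 kcal/mol: a gap of 0.1 kcal/mol, inside the count's margin of 1.1 kcal/mol. The class's rule, worked likewise: -56.4 kcal/mol plus 4.3 kcal/mol gives -52.1 kcal/mol, 0.1 kcal/mol from the computed -52.0 kcal/mol, inside the class's margin of 0.5 kcal/mol; of the two rules neither lands nearer. The def2-SVP basis is too small for the bonds of oxidised sulfur. With the geometries unchanged, a better level, ωB97M-V/def2-TZVP, gives this step an electronic reaction energy of -45.0 kcal/mol.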